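`CN=[C:8]=[N:1]C1CCC1.C[C:4](=[O:7])[OH:6]`

A methyl group sits on one nitrogen of the carbodiimide and a cyclobutyl group on the other, N1, in the reaction as drawn: `CN=[C:8]=[N:1]C1CCC1.C[C:4](=[O:7])[OH:6]>>C/N=[C:8](/[NH:1]C1CCC1)[O:7][C:4](C)=[O:6]`. As drawn, from left to right, this step is an addition of a carboxylic acid to a carbodiimide over a ring of six, giving the O-acylisourea. In the carbodiimide, C8 stands between N1 and the methyl-bearing nitrogen, doubly bonded to each and carrying no hydrogen. The cyclobutyl group is a four-membered ring of carbons, joined to N1 through one of them. In the acid, C4 bears a methyl group, a doubly bonded oxygen, O7, and a singly bonded oxygen, O6, and O6 carries H6. Two bonds form, N1-H6 and C8-O7, and one breaks, O6-H6: H6 passes from O6 to N1, and O7 becomes attached to C8. The N1-C8 bond drops to a single bond. At C4, the O7-C4 bond drops to a single bond and the C4-O6 bond rises to a double bond. In the product, C8 has three neighbours: N1, O7 and the methyl-bearing nitrogen. The level is B3LYP-D3(BJ)/def2-SVP throughout, and the kind of energy is electronic; the structures are the gas-phase ones throughout, and a solvent model is laid on them in single-point calculations; each barrier stands above the separated molecules. For this step a barrier of 3.9 kcal/mol in a conductor-like polarizable continuum model of acetonitrile stands beside one of 4.7 kcal/mol in the SMD (solvation model based on density) continuum model of acetonitrile: the change of model shifts the barrier by +0.8 kcal/mol. Across the 47 steps counted in this class, the same change of model shifts the barrier by +0.9 kcal/mol in the median, and by +0.6 kcal/mol to +1.2 kcal/mol in eight of ten; this step is one of the counted; it lies within that span. If a further step of this class is in question, the estimate of the barrier in the SMD model of acetonitrile is the value in the conductor-like model of acetonitrile plus 0.9 kcal/mol, the margin being 0.3 kcal/mol, the farthest that the span runs from its median; the margin takes up the spread of the shift: how near a continuum model comes to a real solvent is another matter. For the step at hand, 3.9 kcal/mol plus 0.9 kcal/mol gives 4.8 kcal/mol; in the SMD model of acetonitrile the calculation finds 4.7 kcal/mol, a distance of 0.1 kcal/mol, inside the margin; with nothing added the gap would be 0.8 kcal/mol. For steps of this kind the more reliable ωB97M-V/def2-TZVP puts the gas-phase barrier about 6 kcal/mol higher than B3LYP-D3(BJ)/def2-SVP does.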